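We put the step on the board and look at the groups around the reacting atoms: `C1CC1[C:9](/[CH:1]=[CH:3]/COC[CH:2]=[CH2:4])=[CH2:7]>>C1CC1[C:9]1=[CH:1][C@H:3]2COC[C@H:2]2[CH2:4][CH2:7]1`. C9 carries a cyclopropyl ring and sits inside the run C7, C9, C1, C3, which holds two double bonds. C7 is a methylene end. C3 bears the tether: a methylene, the oxygen and a second methylene lead from C3 to C2. C2 is doubly bonded to C4, the other methylene end, and the cyclopropyl ring stays a spectator in the drawing.

Now we read across the arrow. Two bonds form, C3-C2 and C7-C4. C3-C1 drops to a single bond, and so do C9-C7 and C2-C4, while C1-C9 rises to a double bond. The product holds a six-membered carbocycle and a five-membered ring with the oxygen in it. The step drawn here, read from left to right, is an intramolecular Diels-Alder reaction. At the saddle point the ring fusion is cis.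

The saddle point and the minima on both sides were optimised at B3LYP-D3(BJ)/def2-SVP, and every other level is a single point on those geometries. How high is the barrier at the level of the geometry? What do the other levels give, and how far does each stand from it?

What follows is electronic energy at B3LYP-D3(BJ)/def2-SVP in the gas phase, with each barrier counted from the reactant at its lowest located minimum, wherever nothing else is named. The calculation finds a barrier that comes to 20.8 kcal/mol in electronic energy above the reactant at its lowest located minimum at B3LYP-D3(BJ)/def2-SVP in the gas phase. We start the column of single points with a barrier that comes to 20.1 kcal/mol in electronic energy above the reactant at its lowest located minimum at B3LYP-D3(BJ)/6-31G(d)//B3LYP-D3(BJ)/def2-SVP in the gas phase. Beneath it goes a barrier that comes to 22.8 kcal/mol in electronic energy above the reactant at its lowest located minimum at B3LYP-D3(BJ)/def2-TZVP//B3LYP-D3(BJ)/def2-SVP in the gas phase. The next line carries a barrier that comes to 18.8 kcal/mol in electronic energy above the reactant at its lowest located minimum at PBE0-D3(BJ)/def2-SVP//B3LYP-D3(BJ)/def2-SVP in the gas phase. Then we write a barrier that comes to 22.9 kcal/mol in electronic energy above the reactant at its lowest located minimum at M06-2X/6-31G(d)//B3LYP-D3(BJ)/def2-SVP in the gas phase. The column closes with a barrier that comes to 24.5 kcal/mol in electronic energy above the reactant at its lowest located minimum at M06-2X/6-311+G(d,p)//B3LYP-D3(BJ)/def2-SVP in the gas phase.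

Now the reaction energies, in a second column beside the barriers. We begin it with a -38.3 kcal/mol reaction energy in electronic energy between the reactant and the product, each at its lowest located minimum at B3LYP-D3(BJ)/def2-SVP in the gas phase. Beneath that stands a -38.8 kcal/mol reaction energy in electronic energy between the reactant and the product, each at its lowest located minimum at B3LYP-D3(BJ)/6-31G(d)//B3LYP-D3(BJ)/def2-SVP in the gas phase. The next line has a -32.7 kcal/mol reaction energy in electronic energy between the reactant and the product, each at its lowest located minimum at B3LYP-D3(BJ)/def2-TZVP//B3LYP-D3(BJ)/def2-SVP in the gas phase. Then comes a -49.0 kcal/mol reaction energy in electronic energy between the reactant and the product, each at its lowest located minimum at PBE0-D3(BJ)/def2-SVP//B3LYP-D3(BJ)/def2-SVP in the gas phase. We add a -43.7 kcal/mol reaction energy in electronic energy between the reactant and the product, each at its lowest located minimum at M06-2X/6-31G(d)//B3LYP-D3(BJ)/def2-SVP in the gas phase. The last line holds a -39.4 kcal/mol reaction energy in electronic energy between the reactant and the product, each at its lowest located minimum at M06-2X/6-311+G(d,p)//B3LYP-D3(BJ)/def2-SVP in the gas phase.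

We return to the barriers and set each single point beside the level of the geometry, line by line. In electronic energy in the gas phase, the change from B3LYP-D3(BJ)/def2-SVP to B3LYP-D3(BJ)/6-31G(d)//B3LYP-D3(BJ)/def2-SVP moves the barrier, counted from the reactant at its lowest located minimum, by 0.7 kcal/mol: the two values count as about the same. On the next line, in electronic energy in the gas phase, the change from B3LYP-D3(BJ)/def2-SVP to B3LYP-D3(BJ)/def2-TZVP//B3LYP-D3(BJ)/def2-SVP raises the barrier, counted from the reactant at its lowest located minimum, by 2.0 kcal/mol. Going on, in electronic energy in the gas phase, the change from B3LYP-D3(BJ)/def2-SVP to PBE0-D3(BJ)/def2-SVP//B3LYP-D3(BJ)/def2-SVP lowers the barrier, counted from the reactant at its lowest located minimum, by 2.0 kcal/mol. The line beneath it reads as follows in our notes: in electronic energy in the gas phase, the change from B3LYP-D3(BJ)/def2-SVP to M06-2X/6-31G(d)//B3LYP-D3(BJ)/def2-SVP raises the barrier, counted from the reactant at its lowest located minimum, by 2.1 kcal/mol. And on the last line, in electronic energy in the gas phase, the change from B3LYP-D3(BJ)/def2-SVP to M06-2X/6-311+G(d,p)//B3LYP-D3(BJ)/def2-SVP raises the barrier, counted from the reactant at its lowest located minimum, by 3.7 kcal/mol.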